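Two cyano groups and two methyl groups sit on or next to the reacting atoms in the reaction as drawn: `C/[N+:5]([CH2-:3])=[CH:7]/C#N.C[C:8](C#N)=[CH2:1]>>C[N:5]1[CH2:3][C@@:8](C)(C#N)[CH2:1][C@@H:7]1C#N`. As drawn, from left to right, this step is a 1,3-dipolar cycloaddition of an azomethine ylide to an alkene.

The ylide partner is `C/[N+:5]([CH2-:3])=[CH:7]/C#N`. Its central atom is N5, which bears a formal positive charge and a methyl group. One end of the ylide, C3, is a methylene carbon with a formal negative charge, and it carries only its two hydrogens. The other end, C7, is joined to N5 by a drawn double bond and bears one hydrogen and a cyano group. The two ends are thus substituted differently: the cyano group stands on C7, and the methyl group on the nitrogen stands next to both ends.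

The alkene partner is `C[C:8](C#N)=[CH2:1]`. Its double bond joins C1, a methylene end with two hydrogens, to C8, which bears a methyl group and a cyano group. This partner too has two different ends, and both of its substituents sit on C8.

Two bonds form, and each joins one end of the ylide to one end of the alkene. C7-C1 is a new bond between the cyano-bearing carbon of the ylide and the methylene end of the alkene. C3-C8 is a new bond between the methylene end of the ylide and the alkene carbon that holds the methyl and cyano groups. C1-C8 drops to a single bond, and so does N5-C7. N5 takes on no new bond, and it stays joined to its methyl group, C3 and C7.

The product is `C[N:5]1[CH2:3][C@@:8](C)(C#N)[CH2:1][C@@H:7]1C#N`, a saturated five-membered ring of N5, C3, C8, C1 and C7, and it keeps every atom of both partners. The formal charges of the ylide are gone from this drawing. C8 now has four carbon neighbours: the methyl carbon, the cyano carbon, C3 and C1. C7 holds a hydrogen, a cyano group, N5 and C1. The two cyano-bearing ring carbons stand on either side of C1.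

The drawings settle the connections at the two ends of the path, and they leave open how far C7-C1 and C3-C8 have come at the saddle point. The transition state of this step has the endo shape.

At B3LYP-D3(BJ)/def2-SVP in the gas phase: electronic energies, counted from the complex of the two partners; a bond's progress is the share made of its change in Wiberg bond order between the path's two ends. 5.2 kcal/mol up to the saddle point, -40.6 kcal/mol from end to end of the path. The saddle point has C7-C1 at 2.31 Å (bond order 0.32) and C3-C8 at 2.43 Å (bond order 0.25). 28%: so far, on the mean, the two forming bonds have come at the saddle point; over 258 steps of the class, computed alike, the median is 27%, and the middle eight tenths run from 20% to 30%: this step lies inside that span. These steps split at their median reaction energy, -43.0 kcal/mol: the more downhill half has its saddle points at a median of 26%, the other half at 27%: in this class the two halves do not part clearly; this step is of the less downhill half. Three classes, computed alike and ordered by their median reaction energies, each with that median and, behind it, the median of how far the bonds have come at its saddle points: this step's own class, 258 steps: -43.0 kcal/mol, 27%; 209 steps of the kind a four-electron ring opening of a 2H-oxete: -27.6 kcal/mol, 48%; 49 steps of the kind a loss of carbon monoxide from a pyrrole-2,3-dione to an imidoylketene: +39.7 kcal/mol, 75%. For steps of this kind the more reliable ωB97M-V/def2-TZVP puts the reaction energy about 9 kcal/mol lower than B3LYP-D3(BJ)/def2-SVP does, which would make it about -50 kcal/mol for this step. At ωB97M-V/def2-TZVP the median reaction energy for this step's class would be about -52 kcal/mol in place of -43.0 kcal/mol. At ωB97M-V/def2-TZVP the median reaction energy for the loss of carbon monoxide from a pyrrole-2,3-dione to an imidoylketene would be about +31 kcal/mol in place of +39.7 kcal/mol.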